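Student: How high is the barrier of `C(CCCCC)CCNC(c1c(O)c2c([n:8]c1)c(ccc2)F)=O.C(=C)[CH2:1][Br:7]>>c1(c2[n+:8](cc(C(NCCCCCCCC)=O)c(O)c2ccc1)[CH2:1]C=C)F.[Br-:7]`, and what do I do with the several numbers quoted for one saddle point?

Tutor: Start with the bonds: N8-C1 forms and C1-Br7 breaks. N8 is the ring nitrogen of the substrate, and C1 is the carbon that bears Br7 in the allyl bromide. In the product N8 carries the allyl group and a formal positive charge, and Br7 stands alone as bromide. What happens here is a halide displacement at carbon by a pyridine-type ring nitrogen.

Two things are open for this one saddle point. Which kind of energy is meant? And from which zero is it counted: the two molecules apart, or the two partners in contact?

For the rest of this answer, the scale is gas-phase electronic energy, from the separate molecules, except where stated. OrbMol v2 (a neural network potential) produced both energies and geometries.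

On this convention this step has a barrier of 28.1 kcal/mol above the separate molecules, in electronic energy. A single initial conformer stands behind the barrier.

Now take the kinds of energy, beginning from that bare electronic value. What happens when free energy replaces it? The treatment of low modes after Grimme gives each vibration an entropy between that of a harmonic oscillator and that of a free rotor, closer to the rotor the softer the vibration, while zero-point energy and enthalpy stay harmonic. With that treatment the same saddle point carries a barrier of 42.3 kcal/mol above the isolated molecules, in free energy (low modes after Grimme, 1 atm and 298 K). Set side by side, the barrier measured from the isolated molecules rises by 14.2 kcal/mol as free energy is used instead of electronic energy.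

Now the second question, the zero. What do the numbers look like for the two partners in contact? The calculation places the saddle point at a barrier of 35.6 kcal/mol above the two partners' complex, in electronic energy. Put against the earlier electronic value, counting from the partners' complex instead of the isolated molecules puts 7.5 kcal/mol on the electronic barrier. The free-energy count from that same zero comes out as a barrier of 36.2 kcal/mol above the partners' complex, in free energy. The potential was fitted to ωB97M-V/def2-TZVPD.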